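Notes on one step, so I can rebuild it later: `C[CH2:5][B:8]1OCCO1.C1CC1[C:2](=[O:4])[OH:3]>>C[CH3:5].C1CO[B:8]([O:4][C:2](C2CC2)=[O:3])O1`.

The forecaster pictured a single cyclic transition state in which O4 would add to B8 and H3 would go over to C5. It reasoned that these two events should reinforce each other.

The step drawn here, read from left to right, is a protonolysis of a carbon-boron bond by a carboxylic acid through a six-membered ring.

Partner A is `C[CH2:5][B:8]1OCCO1`, which bears C5 and B8, and partner B is `[O:4]=[C:2]([OH:3])C1CC1`, which bears C2, O3, O4 and H3.

Reading the drawing first. In partner A, C5 is the methylene end of an ethyl group on B8, and B8 is part of a five-membered ring with two oxygens and two carbons. In partner B, C2 carries a three-membered carbon ring, a doubly bonded O4, and O3 with H3 on it. Two bonds form, B8-O4 and C5-H3, and two break, B8-C5 and H3-O3. As drawn, C2-O4 drops to a single bond and O3-C2 rises to a double bond. The reacting atoms make a ring of six at the transition state: B8, C5, H3, O3, C2 and O4.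

Now the forecaster's line of thought. The forecaster reasoned that the two ring oxygens on B8 would donate lone pairs into boron and dampen its Lewis acidity. It expected weak initial binding of O4 and scant activation of B8-C5. The forecaster thought a primary carbon like C5 would be a poor proton acceptor with no conjugation to help it. These points should all add to the barrier, and the loss of translational and rotational freedom on assembling two molecules should add further in free energy. From that the forecaster guessed a number for the barrier.

Next the shape of the transition state. The forecaster judged that the strong boron-oxygen bond gained should keep the transition state from being very late, and it reasoned that the reluctance of C5 should push the hydrogen transfer past the midpoint. The forecaster expected B8-C5 to be clearly stretched, and it expected H3-O3 to be considerably extended with the proton roughly shared. The forecaster concluded that the transition state would be central.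

Now the calculation. For everything below, energies are given in free energy (low modes after Grimme, 1 atm) at ωB97M-V/def2-TZVP//B3LYP-D3(BJ)/def2-SVP in the gas phase and a barrier is counted from the separated molecules, unless something else is named. The path comes out simply: the path runs in one stage, and the transition state carries a single imaginary frequency of 1217i cm-1.

How high is the climb? The bare electronic figure is a barrier that comes to 19.7 kcal/mol above the separated molecules, in electronic energy at B3LYP-D3(BJ)/def2-SVP in the gas phase. The figure to keep is a barrier that comes to 37.0 kcal/mol above the separated molecules, in free energy (low modes after Grimme, 1 atm) at ωB97M-V/def2-TZVP//B3LYP-D3(BJ)/def2-SVP in the gas phase. On the height of the climb, the blind forecast of 39.0 kcal/mol for the barrier in free energy (low modes after Grimme, 1 atm) above the separated molecules at ωB97M-V/def2-TZVP//B3LYP-D3(BJ)/def2-SVP in the gas phase lies 2.0 kcal/mol over the calculated value and counts as a hit. For the whole step the calculation has a reaction energy that comes to -17.1 kcal/mol between the separate, relaxed molecules of the two sides, in free energy (low modes after Grimme, 1 atm) at ωB97M-V/def2-TZVP//B3LYP-D3(BJ)/def2-SVP in the gas phase.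

What does reaching the transition state cost each side? The electronic distortion energy of partner B at B3LYP-D3(BJ)/def2-SVP in the gas phase, 36.9 kcal/mol, is smaller than that of partner A, 51.6 kcal/mol. Set against that stands an electronic interaction energy of -68.7 kcal/mol between the two distorted partners at the transition state at B3LYP-D3(BJ)/def2-SVP in the gas phase.

On to the geometry, starting with the bond that boron gives up. Partner A starts with B8-C5 at 1.56 Å at the reactant end of the path and reaches B8-C5 at 1.84 Å at the transition state. The forecast of 1.90 Å for B8-C5 is 0.06 Å longer than the calculated value and counts as a hit.

Then the bond that the proton leaves. Partner B starts with H3-O3 at 0.99 Å at the reactant end of the path and reaches H3-O3 at 1.28 Å at the transition state. As for this second stretched bond, the forecast of 1.30 Å for H3-O3 is 0.02 Å longer than the calculated value and counts as a hit.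

The forming side of the ring shows B8-O4 at 1.53 Å and C5-H3 at 1.35 Å. The finished bonds come out as B8-O4 at 1.38 Å at the product end of the path and C5-H3 at 1.10 Å.

What moves in the imaginary mode? H3-O3 makes up 52% of the stretching of the four forming and breaking bonds in the imaginary mode, and C5-H3 makes up 45% of the stretching of the four forming and breaking bonds in the imaginary mode. Along the same lines, along the path H3-O3 and C5-H3 change together.

The charges are IAO charges and the bond orders are of Wiberg's kind, in the IAO basis, at B3LYP-D3(BJ)/def2-SVP. Partner A has taken up 0.16 e of charge at the transition state, and partner B has given up 0.16 e of charge at the transition state. For the frontier orbitals of the two partners, the gap from the HOMO of partner B to the LUMO of partner A at B3LYP-D3(BJ)/def2-SVP, 8.9 eV, is larger than the gap from the HOMO of partner A to the LUMO of partner B at B3LYP-D3(BJ)/def2-SVP, 7.7 eV.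

How far has each bond come? The bond order of C5-H3 at the transition state, 0.37, is smaller than that of B8-O4, 0.72, and the bond order of H3-O3 at the transition state, 0.38, is smaller than that of B8-C5, 0.56. In terms of progress, B8-O4 stands at 70% of its change in bond order at the transition state, while C5-H3 stands at 39% of its change in bond order. On the breaking side, B8-C5 stands at 43% of its change in bond order, and H3-O3 stands at 49% of its change in bond order. By this measure the hydrogen transfer falls a little short of the midpoint, where the forecaster had expected it to be past that point. On average the four forming and breaking bonds stand at 50% of their change in bond order, with a synchronicity of 0.87 at the transition state.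

The blind forecast that the transition state would be central holds: the transition state is central.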